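Two small molecules meet in this step, and the groups next to the reacting atoms can be read directly from the drawings. In `O=[C:4]=[CH:3]Cl`, C4 carries a doubly bonded oxygen and is doubly bonded to C3, and C3 bears one chlorine and one hydrogen. In `[O:7]=[CH:2]c1ccc(F)cc1`, C2 carries one hydrogen and a benzene ring with fluorine in the para position, and it is doubly bonded to O7. The chlorine therefore stands on one of the two carbons that must join, and the ring stands on the other. The whole step is `O=[C:4]=[CH:3]Cl.Fc1ccc([CH:2]=[O:7])cc1>>O=[C:4]1[C@@H:3](Cl)[C@@H:2](c2ccc(F)cc2)[O:7]1`. C3-C2 forms and C4-O7 forms. C3-C4 drops to a single bond, and so does C2-O7. The product `O=C1O[C@H](c2ccc(F)cc2)[C@@H]1Cl` contains a four-membered ring of three carbons and one oxygen, with the chlorine and the fluorinated ring on neighbouring ring carbons.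

The saddle point of this step and the minima on both sides were optimised at B3LYP-D3(BJ)/def2-SVP, and every other level discussed below is a single point on those geometries. How high is the barrier at the level of the geometry? How far does that number differ at the other levels? What do the reaction energies come to at each? What follows is electronic energy at B3LYP-D3(BJ)/def2-SVP in the gas phase wherever nothing else is named, with each barrier counted from the separated molecules.

The discussion stays with this one saddle point, and the shifts come before the barriers. The opening comparison keeps the density functional of the geometry and replaces the basis set. In electronic energy in the gas phase, the change from B3LYP-D3(BJ)/def2-SVP to B3LYP-D3(BJ)/def2-TZVP//B3LYP-D3(BJ)/def2-SVP raises the barrier, counted from the separated molecules, by 2.8 kcal/mol. The next comparison keeps the basis set of the geometry and replaces the density functional. In electronic energy in the gas phase, the change from B3LYP-D3(BJ)/def2-SVP to PBE0-D3(BJ)/def2-SVP//B3LYP-D3(BJ)/def2-SVP lowers the barrier, counted from the separated molecules, by 1.7 kcal/mol. Two levels remain, and each replaces both the density functional and the basis set. In electronic energy in the gas phase, the change from B3LYP-D3(BJ)/def2-SVP to M06-2X/def2-TZVP//B3LYP-D3(BJ)/def2-SVP raises the barrier, counted from the separated molecules, by 6.2 kcal/mol. For the remaining one, in electronic energy in the gas phase, the change from B3LYP-D3(BJ)/def2-SVP to ωB97X-D/def2-TZVP//B3LYP-D3(BJ)/def2-SVP raises the barrier, counted from the separated molecules, by 7.7 kcal/mol.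

Now the barriers themselves, in the same sequence. For the addition of the two molecules, the calculation starts from a barrier of 12.3 kcal/mol in electronic energy above the separated molecules at B3LYP-D3(BJ)/def2-SVP in the gas phase. The change of basis set gives a barrier of 15.0 kcal/mol in electronic energy above the separated molecules at B3LYP-D3(BJ)/def2-TZVP//B3LYP-D3(BJ)/def2-SVP in the gas phase. The change of density functional gives a barrier of 10.6 kcal/mol in electronic energy above the separated molecules at PBE0-D3(BJ)/def2-SVP//B3LYP-D3(BJ)/def2-SVP in the gas phase. The two levels that replace both give a barrier of 18.4 kcal/mol in electronic energy above the separated molecules at M06-2X/def2-TZVP//B3LYP-D3(BJ)/def2-SVP in the gas phase, and a barrier of 20.0 kcal/mol in electronic energy above the separated molecules at ωB97X-D/def2-TZVP//B3LYP-D3(BJ)/def2-SVP in the gas phase.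

What separates the two sides of the step is a further question, taken level by level in the same sequence. The calculation starts here from a -32.1 kcal/mol reaction energy in electronic energy between the separate, relaxed molecules of the two sides at B3LYP-D3(BJ)/def2-SVP in the gas phase. The change of basis set gives a -26.5 kcal/mol reaction energy in electronic energy between the separate, relaxed molecules of the two sides at B3LYP-D3(BJ)/def2-TZVP//B3LYP-D3(BJ)/def2-SVP in the gas phase. The change of density functional gives a -40.2 kcal/mol reaction energy in electronic energy between the separate, relaxed molecules of the two sides at PBE0-D3(BJ)/def2-SVP//B3LYP-D3(BJ)/def2-SVP in the gas phase. The two levels that replace both give a -31.9 kcal/mol reaction energy in electronic energy between the separate, relaxed molecules of the two sides at M06-2X/def2-TZVP//B3LYP-D3(BJ)/def2-SVP in the gas phase, and a -32.0 kcal/mol reaction energy in electronic energy between the separate, relaxed molecules of the two sides at ωB97X-D/def2-TZVP//B3LYP-D3(BJ)/def2-SVP in the gas phase.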